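Here is the step as drawn: `C/[CH:2]=[CH:4]/[CH:1]=[CH:6]\[C:8](C(F)F)=[C:9]=O>>C[C@@H:2]1[CH:4]=[CH:1][CH:6]=[C:8](C(F)F)[C:9]1=O`. What sits on or next to the reacting atoms? C2 carries a methyl group and one hydrogen, C9 carries the oxygen, and C8, the neighbour of C9, carries the difluoromethyl group. The step drawn here, read from left to right, is a six-electron ring closure of a dienylketene to a cyclohexa-2,4-dienone.

Now read the two sides, and start on the left. What is that molecule? You have an open chain of six carbons, C2, C4, C1, C6, C8 and C9, with the methyl group at one end and the ketene unit at the other, where C8, C9 and the oxygen are joined by two consecutive double bonds. And on the right? You have a six-membered ring made of those same six carbons, with a ketone at C9 and two double bonds in the ring. Which bond is new? C9-C2 forms, and it closes the ring. Which bonds are gone? No bond breaks. C2-C4 drops to a single bond, C6-C1 drops to a single bond, and C9-C8 drops to a single bond. C1-C4 rises to a double bond, and C8-C6 rises to a double bond. What does C2 look like now? It is bonded to C9, C4, the methyl group and its hydrogen, and the product is drawn with one configuration at this stereocentre.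

Reaction energies are differences between the reactant and the product, each at its lowest located minimum; the energies are electronic, in the gas phase; one set of geometries, optimised at B3LYP-D3(BJ)/def2-SVP, serves both levels. For this step the calculation gives a reaction energy of -26.5 kcal/mol at B3LYP-D3(BJ)/def2-SVP and of -23.8 kcal/mol at B3LYP-D3(BJ)/def2-TZVP: the reaction energy shifts by +2.7 kcal/mol. Over 127 counted steps of this class, the shift has a median of +3.3 kcal/mol, eight of ten from +2.5 kcal/mol to +4.2 kcal/mol; among those counted, this step lies inside that span. For a further step in this class, the class's rule gives its reaction energy at B3LYP-D3(BJ)/def2-TZVP as the one at B3LYP-D3(BJ)/def2-SVP plus 3.3 kcal/mol, with a margin of 0.9 kcal/mol, that span's farthest reach from its median; it is the shift's spread that the margin measures: how near either level comes to the true value is another matter. On this step: -26.5 kcal/mol plus 3.3 kcal/mol gives -23.2 kcal/mol, against -23.8 kcal/mol at B3LYP-D3(BJ)/def2-TZVP; the difference, 0.6 kcal/mol, is inside the margin.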